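Student: How high is the barrier of this step, when one saddle point seems to carry so many different numbers?

Tutor: Begin with the ring of six atoms in which the bonds change, and read it off the reaction as drawn: `CO[c:1]1o[cH:5][cH:4][cH:9]1.CCC/[CH:6]=[N:3]/C>>CCC[C@H:6]1[C@@:1]2(OC)O[C@H:5]([CH:4]=[CH:9]2)[N:3]1C`. The ring runs C1, C9, C4, C5, N3, C6 and back to C1. C1 carries the methoxy group, C6 carries the propyl group, and N3 carries the methyl group. As drawn, from left to right, this step is a hetero-Diels-Alder reaction of a diene with a heterodienophile. Two bonds form, C1-C6 and C5-N3. C9-C4 rises to a double bond, while C1-C9, C4-C5 and C6-N3 each drop to a single bond. The saddle point between these two ends is the exo one, with propyl as the reference group.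

Now your question divides in two. How high does that one saddle point stand in each kind of energy? And what happens to its height when the same structures are taken to other levels?

Unless something else is named, barriers are counted from the separated molecules and given in electronic energy, in the gas phase, at ωB97M-V/def2-TZVP//B3LYP-D3(BJ)/def2-SVP. For this step, the calculation gives a barrier of 29.9 kcal/mol in electronic energy above the separated molecules at ωB97M-V/def2-TZVP//B3LYP-D3(BJ)/def2-SVP in the gas phase. Take the kinds of energy one at a time, beginning with the zero-point correction, which brings a barrier of 31.0 kcal/mol in electronic energy with zero-point energy above the separated molecules at ωB97M-V/def2-TZVP//B3LYP-D3(BJ)/def2-SVP in the gas phase. Seen as a shift, going from electronic energy to electronic energy with zero-point energy at B3LYP-D3(BJ)/def2-SVP in the gas phase raises the barrier, counted from the separated molecules, by 1.1 kcal/mol. Enthalpy is next, with a barrier of 30.5 kcal/mol in enthalpy above the separated molecules at ωB97M-V/def2-TZVP//B3LYP-D3(BJ)/def2-SVP in the gas phase.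

The free energy of activation is the free-energy difference between the saddle point and the separated molecules, the quantity that enters the rate constant of a step. Here the step has a barrier of 44.0 kcal/mol in free energy (harmonic, 1 atm) above the separated molecules at ωB97M-V/def2-TZVP//B3LYP-D3(BJ)/def2-SVP in the gas phase. As a shift, going from electronic energy to free energy (harmonic, 1 atm) at B3LYP-D3(BJ)/def2-SVP in the gas phase raises the barrier, counted from the separated molecules, by 14.1 kcal/mol. A separate treatment of the low modes gives a barrier of 44.9 kcal/mol in free energy (low modes after Grimme, 1 atm) above the separated molecules at ωB97M-V/def2-TZVP//B3LYP-D3(BJ)/def2-SVP in the gas phase. Now change the standard state, and the harmonic treatment gives a barrier of 42.1 kcal/mol in free energy (harmonic, 1 M) above the separated molecules at ωB97M-V/def2-TZVP//B3LYP-D3(BJ)/def2-SVP in the gas phase. With the low modes treated separately, that same standard state gives a barrier of 43.0 kcal/mol in free energy (low modes after Grimme, 1 M) above the separated molecules at ωB97M-V/def2-TZVP//B3LYP-D3(BJ)/def2-SVP in the gas phase.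

Next, keep the structures and change the method. In the calculation, one set of structures, the saddle point and the minima on both sides as optimised at B3LYP-D3(BJ)/def2-SVP, gives a barrier in electronic energy above the separated molecules in the gas phase of 27.1 kcal/mol at B3LYP-D3(BJ)/def2-SVP, 26.3 kcal/mol at B3LYP-D3(BJ)/6-31G(d), 33.0 kcal/mol at ωB97X-D/def2-TZVP and 29.9 kcal/mol at ωB97M-V/def2-TZVP. Each of the other levels can then be set against the level of the geometries. For the first of them, in electronic energy in the gas phase, the change from B3LYP-D3(BJ)/def2-SVP to B3LYP-D3(BJ)/6-31G(d)//B3LYP-D3(BJ)/def2-SVP moves the barrier, counted from the separated molecules, by 0.8 kcal/mol: the two values count as about the same. For the second, in electronic energy in the gas phase, the change from B3LYP-D3(BJ)/def2-SVP to ωB97X-D/def2-TZVP//B3LYP-D3(BJ)/def2-SVP raises the barrier, counted from the separated molecules, by 5.9 kcal/mol.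

Last, look at where the step leads, which is `CCC[C@@H]1N(C)[C@H]2C=C[C@]1(OC)O2`. The path shows a reaction energy that comes to 5.8 kcal/mol in electronic energy between the minima at the two ends of the path at B3LYP-D3(BJ)/def2-SVP in the gas phase. It also shows a reaction energy that comes to 0.3 kcal/mol in electronic energy between the minima at the two ends of the path at ωB97M-V/def2-TZVP//B3LYP-D3(BJ)/def2-SVP in the gas phase.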